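Cyclopropyl member: `C[C:8](C)=[N+:3](C1CC1)[BH3-:1]>>C[CH:8](C)[N:3](C1CC1)[BH2:1]`

3-methoxyphenyl member: `COc1cccc([N+:3]([BH3-:1])=[C:8](C)C)c1>>COc1cccc([N:3]([BH2:1])[CH:8](C)C)c1`

Read from left to right, both reactions drawn here are of one class: each is a hydride shift from boron to carbon in the Lewis adduct of a borane and an imine.

Same in both: the reacting core. N3 carries a formal plus charge and is doubly bonded to C8, and C8 holds two methyl groups. B1 sits on N3 with a formal minus charge and three hydrogens, one of them named H1. The cyclopropyl member and the 3-methoxyphenyl member share their bond changes: H1-C8 forms and B1-H1 breaks, in the same step. C8-N3 is drawn double on the left and single on the right.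

The one changed group is the third substituent on N3. In the cyclopropyl member it is a three-membered carbon ring, joined to N3 through one ring carbon. In the 3-methoxyphenyl member it is a benzene ring, joined to N3 through one ring carbon, with a methoxy group meta to N3. So the group stands on N3, directly bonded to the atom that receives H1 and to the atom that gives it up, and on neither of those two atoms itself.

Each product has a neutral N3 bearing an isopropyl group built around C8, the member's ring group, and B1 with two hydrogens.

No structure is optimised anew for the other kind of energy: geometries and harmonic frequencies are those of B3LYP-D3(BJ)/def2-SVP; the zero of both barriers is the reactant at its lowest located minimum; a gap is called only where it is larger than 1.0 kcal/mol; every barrier below is computed at B3LYP-D3(BJ)/def2-SVP in the gas phase; for the free energies every molecule counts as an ideal gas at 1 atm and 298.15 K.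

In electronic energy the calculation gives 25.4 kcal/mol for the cyclopropyl member and 25.7 kcal/mol for the 3-methoxyphenyl member; with 0.3 kcal/mol between the two, the barriers are too close to call.

In free energy one finds a barrier of 24.9 kcal/mol for the cyclopropyl member and of 26.0 kcal/mol for the 3-methoxyphenyl member; the gap is 1.1 kcal/mol, and the lower barrier is the cyclopropyl member's.

Going from electronic energy to free energy, the barrier of the cyclopropyl member moves by -0.5 kcal/mol, that of the 3-methoxyphenyl member by +0.3 kcal/mol; the 3-methoxyphenyl member's barrier less the cyclopropyl member's makes a gap of +0.3 kcal/mol before the change and of +1.1 kcal/mol after, a move of 0.8 kcal/mol.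

With 130 pairs of 95 reactions of this class counted, 0.8 kcal/mol is the median size of a barrier's move and 0.6 kcal/mol that of a gap's; eight of ten gaps move by 1.3 kcal/mol or less; of the 83 pairs with a called gap in electronic energy the order is the same in free energy for 74, the other way round for none and too close to call for 9; this pair is among those counted.

Turning to a further pair of the class, the estimate of the gap in free energy is the gap in electronic energy, to within 1.3 kcal/mol in eight cases of ten; the barriers themselves move somewhat further: 0.8 kcal/mol in the median against 0.6 kcal/mol, less than twice as far; none of these numbers says how accurate the harmonic treatment is.

Worked on this pair: a move of 0.8 kcal/mol, within the allowance of 1.3 kcal/mol; and an order that cannot be called in electronic energy is called in free energy: the lower barrier is the cyclopropyl member's.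

How often such an estimate holds was counted on some computed cases of the class; for further cases it may hold less often.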